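Let us start with the groups. In `[H]/N=[CH:5]\[C:8](N)=O`, C8 carries the carbonyl oxygen and an amino group, and its neighbour C5 carries one hydrogen and a doubly bonded nitrogen with a hydrogen of its own. In `N[NH2:3]`, N3 carries H3, a second hydrogen and the neighbouring amino group.

The step on the board is `[H]/N=[CH:5]\[C:8](N)=O.N[NH2:3]>>N[CH:8]=O.[H]/N=[CH:5]\[NH:3]N`. Let us count what changes. Two bonds form, C8-H3 and C5-N3, and two break, N3-H3 and C8-C5. H3 passes from N3 to C8, and N3 takes the place of C8 on C5. On the right, C8 keeps its oxygen and its amino group, and C5 keeps its doubly bonded nitrogen. At the saddle point the reacting atoms C8, C5, N3 and H3 form a ring of four atoms.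

That saddle point and the minima on both sides are optimised at B3LYP-D3(BJ)/def2-SVP in the gas phase, and every other level here is a single point on those geometries. How high is this saddle point? How far does the number differ from level to level, with the geometries left as they are? And where do the products lie at each level?

Barriers are counted from the separated molecules; unless something else is named they are given in electronic energy, in the gas phase, at B3LYP-D3(BJ)/def2-SVP. We begin at the level of the optimisation, with a barrier in electronic energy above the separated molecules at B3LYP-D3(BJ)/def2-SVP in the gas phase that comes to 56.2 kcal/mol. The single points come next, and the first of them gives a barrier in electronic energy above the separated molecules at B3LYP/def2-SVP//B3LYP-D3(BJ)/def2-SVP in the gas phase that comes to 61.0 kcal/mol. Beside it on the board we write a barrier in electronic energy above the separated molecules at M06-2X/def2-TZVP//B3LYP-D3(BJ)/def2-SVP in the gas phase that comes to 61.5 kcal/mol. In the last column stands a barrier in electronic energy above the separated molecules at ωB97M-V/def2-TZVP//B3LYP-D3(BJ)/def2-SVP in the gas phase that comes to 61.6 kcal/mol.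

Now the other end of the step, the two products set against the two reactants. The level of the optimisation gives a reaction energy in electronic energy between the separate, relaxed molecules of the two sides at B3LYP-D3(BJ)/def2-SVP in the gas phase that comes to -8.9 kcal/mol. In the next column we have a reaction energy in electronic energy between the separate, relaxed molecules of the two sides at B3LYP/def2-SVP//B3LYP-D3(BJ)/def2-SVP in the gas phase that comes to -9.0 kcal/mol. Then comes a reaction energy in electronic energy between the separate, relaxed molecules of the two sides at M06-2X/def2-TZVP//B3LYP-D3(BJ)/def2-SVP in the gas phase that comes to -6.7 kcal/mol. The last entry is a reaction energy in electronic energy between the separate, relaxed molecules of the two sides at ωB97M-V/def2-TZVP//B3LYP-D3(BJ)/def2-SVP in the gas phase that comes to -5.5 kcal/mol.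

Back to the saddle point, where we set each single point against the level of the optimisation, in the same order as before. Going from B3LYP-D3(BJ)/def2-SVP to B3LYP/def2-SVP//B3LYP-D3(BJ)/def2-SVP, in electronic energy in the gas phase, raises the barrier, counted from the separated molecules, by 4.8 kcal/mol. Moving along the board, going from B3LYP-D3(BJ)/def2-SVP to M06-2X/def2-TZVP//B3LYP-D3(BJ)/def2-SVP, in electronic energy in the gas phase, raises the barrier, counted from the separated molecules, by 5.4 kcal/mol. Finally, going from B3LYP-D3(BJ)/def2-SVP to ωB97M-V/def2-TZVP//B3LYP-D3(BJ)/def2-SVP, in electronic energy in the gas phase, raises the barrier, counted from the separated molecules, by 5.4 kcal/mol.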